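I start with what is drawn. The reactant is `CC/[CH:3]=[CH:5]/[CH2:4][O:7][CH:1]=[CH2:2]`. O7 sits between two carbon pieces. On one side it carries a vinyl group, C1 joined to the methylene end C2. On the other side it carries C4, a methylene next to the double bond between C5 and C3. C3 bears an ethyl group. I count the chain C2, C1, O7, C4, C5, C3. Six atoms, and its two ends can reach each other.

What must change? C2-C3 forms. O7-C4 breaks. C1-O7 rises to a double bond. C4-C5 rises to a double bond. C2-C1 drops to a single bond. C5-C3 drops to a single bond. That leaves the aldehyde `CC[C@H:3]([CH2:2][CH:1]=[O:7])[CH:5]=[CH2:4]`, with C3 now a stereocentre that bears the ethyl group and a vinyl group. The reacting atoms form a ring of six atoms at the saddle point, and the shape asked about is the boat.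

How high is the climb? The forecaster reasoned that the chair would be the cheaper shape. It thought the ethyl group on C3 would suffer eclipsing and flagpole contacts with the vinyl ether part in the boat. It reasoned that the boat would also give up some orbital overlap. It would therefore add a boat penalty to a chair estimate.

How much energy comes out? The forecaster argued that trading the enol ether for a carbonyl group should supply the gain. It expected some offset from an internal alkene becoming a terminal one and from the branched carbon at C3.

Now I need a convention: barriers are counted from the reactant at its lowest located minimum; unless something else is named they are given in electronic energy, in the gas phase, at ωB97M-V/def2-TZVP//B3LYP-D3(BJ)/def2-SVP. With that fixed, I take a barrier of 37.6 kcal/mol in electronic energy above the reactant at its lowest located minimum at ωB97M-V/def2-TZVP//B3LYP-D3(BJ)/def2-SVP in the gas phase. On the height of the saddle point, the blind forecast of 33.0 kcal/mol for the barrier in electronic energy above the reactant at its lowest located minimum at ωB97M-V/def2-TZVP//B3LYP-D3(BJ)/def2-SVP in the gas phase was 4.6 kcal/mol too low.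

Where do I count from? The path's own end gives me another zero, and from it I get a barrier of 37.0 kcal/mol in electronic energy above the minimum at the reactant end of the path at ωB97M-V/def2-TZVP//B3LYP-D3(BJ)/def2-SVP in the gas phase.

Next I change the level and keep the geometries. Keeping the structures of the saddle point and of the minima on both sides as B3LYP-D3(BJ)/def2-SVP gave them, the barrier in electronic energy above the reactant at its lowest located minimum in the gas phase is 31.8 kcal/mol at B3LYP-D3(BJ)/def2-SVP, 33.3 kcal/mol at B3LYP/6-31G(d), 29.9 kcal/mol at B3LYP-D3(BJ)/6-31G(d), 39.0 kcal/mol at ωB97X-D/def2-SVP and 37.6 kcal/mol at ωB97M-V/def2-TZVP. I take the shifts one at a time. Going from B3LYP-D3(BJ)/def2-SVP to B3LYP/6-31G(d)//B3LYP-D3(BJ)/def2-SVP, in electronic energy in the gas phase, raises the barrier, counted from the reactant at its lowest located minimum, by 1.5 kcal/mol. Going from B3LYP-D3(BJ)/def2-SVP to B3LYP-D3(BJ)/6-31G(d)//B3LYP-D3(BJ)/def2-SVP, in electronic energy in the gas phase, lowers the barrier, counted from the reactant at its lowest located minimum, by 1.9 kcal/mol. Going from B3LYP-D3(BJ)/def2-SVP to ωB97X-D/def2-SVP//B3LYP-D3(BJ)/def2-SVP, in electronic energy in the gas phase, raises the barrier, counted from the reactant at its lowest located minimum, by 7.2 kcal/mol.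

The balance between the two sides is left, and for it I find a -16.4 kcal/mol reaction energy in electronic energy between the separate, relaxed molecules of the two sides at ωB97M-V/def2-TZVP//B3LYP-D3(BJ)/def2-SVP in the gas phase. The blind forecast of -18.0 kcal/mol for the reaction energy in electronic energy between the separate, relaxed molecules of the two sides at ωB97M-V/def2-TZVP//B3LYP-D3(BJ)/def2-SVP in the gas phase was 1.6 kcal/mol too low, which counts as a hit.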